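Note to self: in `CCC(=O)[N-:5][N+:7](C)=[CH2:3].[CH:2]#[CH:9]>>CCC(=O)[N:5]1[N:7](C)[CH2:3][CH:2]=[CH:9]1`, C3-C2 forms, N5-C9 forms, C3-N7 drops to a single bond and C2-C9 goes from triple to double. The step drawn here, read from left to right, is a 1,3-dipolar cycloaddition of an azomethine imine to an alkyne. On the left, `[CH2:3]=[N+:7](C)[N-:5]C(=O)CC` is an open chain running from the carbonyl carbon through N5 and N7 to C3. A propanoyl group sits on N5, which bears the formal negative charge. N7 bears the formal positive charge and a methyl group, and C3 is a methylene end with two hydrogens. The partner `[CH:2]#[CH:9]` is plain acetylene: C2 and C9 each carry one hydrogen and no substituent. No pair of bonded atoms comes apart in this step. On the right stands one neutral molecule, `CCC(=O)[N:5]1[CH:9]=[CH:2][CH2:3][N:7]1C`, with a five-membered ring made of N5, N7, C3, C2 and C9, the two nitrogens being neighbours. The ring has one carbon-carbon double bond, between C2 and C9, and C3 is its methylene carbon, joined to N7 and C2. N5 now has three neighbours: N7, C9 and the carbonyl carbon. N7 also has three: N5, C3 and the methyl carbon. Neither nitrogen has a formal charge on this side. Each reaction energy is taken between the separate, relaxed molecules of the two sides; only the level of the energy changes: the geometries are those of B3LYP-D3(BJ)/def2-SVP; the energies are electronic, in the gas phase. From B3LYP-D3(BJ)/def2-SVP to ωB97M-V/def2-TZVP this step's reaction energy goes from -66.4 kcal/mol to -64.7 kcal/mol; that is a shift of +1.7 kcal/mol. Within the class, over 137 counted steps, shifts run from +0.7 kcal/mol to +2.8 kcal/mol in eight cases of ten, with a median of +1.7 kcal/mol; this step, one of those counted, lies inside that span. With a further step of this class in hand, the estimate of the reaction energy at ωB97M-V/def2-TZVP is the value at B3LYP-D3(BJ)/def2-SVP plus 1.7 kcal/mol; the margin is 1.1 kcal/mol, as far as that span reaches from the median; the margin is on the shift between the two levels alone, not on how accurate either level is. Worked on this step, -66.4 kcal/mol plus 1.7 kcal/mol makes -64.7 kcal/mol: the value at ωB97M-V/def2-TZVP, to the tenth.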